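`COC(=O)[C:7]1=[C:1](C)[CH2:6][S@@:5](=O)[O:3][CH2:4]1>>COC(=O)[C:7]([C:1](C)=[CH2:6])=[CH2:4].O=[S:5]=[O:3]`

`C[C:1]1=[C:7](Br)[CH2:4][O:3][S@:5](=O)[CH2:6]1>>C[C:1]([C:7](Br)=[CH2:4])=[CH2:6].O=[S:5]=[O:3]`

The two reactions shown share their class: either one, taken from left to right as drawn, is a retro-hetero-Diels-Alder loss of sulfur dioxide from a sultine to a diene.

The single change between the two structures is the group on C7: a methoxycarbonyl group in the methoxycarbonyl member, a bromo group in the bromo member. On the left-hand side of each reaction stands one molecule, a six-membered ring that runs through C7, C1, C6, S5, O3 and C4 back to C7, with a double bond between C1 and C7, a methyl group on C1 and a second oxygen on S5. On the right-hand side stand two molecules: an open-chain diene and sulfur dioxide, which holds S5, O3 and the second oxygen. The same bonds change in both reactions. C6-S5 breaks and C4-O3 breaks, and the ring is gone. C6-C1 rises to a double bond, C7-C4 rises to a double bond, and O3-S5 rises to a double bond. C1-C7 drops to a single bond. The changed group stands on C7 on both sides, an atom whose bonds change, and C7 is bonded to C1 and C4 on both sides. In the diene, C7 is the carbon of the C7-C4 double bond that carries the group.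

Reactants and products keep their gas-phase structures, and the solvent model is applied to these in a single-point calculation; one definition serves both members: right-hand side less left-hand side, taken between the separate, relaxed molecules of the two sides; what is compared throughout is the electronic reaction energy at B3LYP-D3(BJ)/def2-SVP; a difference of 1.0 kcal/mol or less is too close to call; above that, the lower reaction energy is the more negative or less positive one.

In the gas phase the reaction energy of the methoxycarbonyl member is 16.9 kcal/mol and that of the bromo member 18.3 kcal/mol; the difference comes to 1.4 kcal/mol, and the lower value belongs to the methoxycarbonyl member.

The methoxycarbonyl member has a reaction energy of 17.5 kcal/mol in a conductor-like polarizable continuum model of toluene, the bromo member one of 18.7 kcal/mol, so that the methoxycarbonyl member lies 1.2 kcal/mol lower.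

On paper, the bromo member's reaction forwards and the methoxycarbonyl member's backwards add up to an exchange, whose energy is the bromo member's reaction energy less the methoxycarbonyl member's.

The step from the gas phase to the conductor-like model of toluene changes the reaction energy of the methoxycarbonyl member by +0.6 kcal/mol and that of the bromo member by +0.4 kcal/mol; the difference reads +1.4 kcal/mol in the gas phase and +1.2 kcal/mol in the conductor-like model of toluene and so changes by 0.2 kcal/mol.

For this class the count runs over 306 pairs, which draw on 266 reactions: 0.2 kcal/mol is the median size of a difference's change, 0.4 kcal/mol that of a reaction energy's shift; in eight pairs out of ten the change is 0.4 kcal/mol or less; of 159 pairs with a lower member in the gas phase, that member is still the lower in the conductor-like model of toluene in 148, the other one in none, and the call is too close in 11; the pairs counted for the class include this pair.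

If a pair is a new one of this class, carry the difference in the gas phase over unchanged; eight times out of ten the difference in the conductor-like model of toluene lies within 0.4 kcal/mol of that; in 148 of the 159 ranked pairs the lower member stays the same; one reaction energy alone shifts by 0.4 kcal/mol in the median, at least double the 0.2 kcal/mol of a difference; agreement between the two settings is counted; the accuracy of the continuum model is a separate matter.

This pair's own difference changes by 0.2 kcal/mol between the two settings, within the rule's 0.4 kcal/mol; the ranking is the same both times: the methoxycarbonyl member lies lower in the gas phase and in the conductor-like model of toluene.

How often such an estimate holds was counted on some computed cases of the class; for further cases it may hold less often.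

Oxidised sulfur needs a larger basis than def2-SVP. The gas-phase reaction energies are better taken from ωB97M-V/def2-TZVP, which on the same geometries gives +9.9 kcal/mol for the methoxycarbonyl member and +11.3 kcal/mol for the bromo member.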